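How does this silyl-bearing allyl cyanate become an isocyanate, and how high is the climb on the way?

Start with the drawing, `[CH2:2]=[C:7]([CH2:1][O:8][C:3]#[N:5])[Si](C)(C)C`, and with the groups around the atoms that react. C7 carries the trimethylsilyl group. It is also joined by a double bond to C2, a methylene end, and by a single bond to C1, a second methylene carbon. C1 carries O8, and O8 is bonded to C3, the carbon of the cyano group, whose triple bond runs to N5. So the oxygen end of the cyanate sits on C1, and the nitrogen stands free at the other end of the chain.

The product, `[CH2:1]=[C:7]([CH2:2][N:5]=[C:3]=[O:8])[Si](C)(C)C`, has the same atoms joined in another way. N5 sits on C2, C7 has its double bond to C1, and the chain ends in the isocyanate group. Comparing the two drawings gives the list of changes. One new bond forms, N5-C2, and one bond breaks, O8-C1. Around them the other bonds shift: C7-C2 drops to a single bond, C1-C7 rises to a double bond, C3-O8 rises to a double bond, and N5-C3 goes from a triple to a double bond. Count the atoms that take part, C1, C7, C2, N5, C3 and O8, and you have the ring of six atoms that the reacting atoms form at the transition state.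

What should one make of this before any calculation? From the structures one would expect one rearrangement with nothing lost and nothing added, so the path should run in one stage through a single transition state. The forecaster argued that turning a cyanate into an isocyanate was strongly downhill, so the transition state should sit early, close to the reactant in geometry. It reasoned that the old bond would stretch before the new one was made. In the forecaster's view, breaking O8-C1 should lead forming N5-C2. The forecaster assumed that rearrangements of this kind were intrinsically easy, and it guessed a barrier on that ground.

Now the path itself, which needs two conventions. Energies are given in electronic energy at B3LYP-D3(BJ)/def2-SVP in the gas phase, unless something else is named, and a barrier is counted from the minimum at the reactant end of the path. Alongside that, by bond order is meant the Wiberg bond order in the IAO basis.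

Where does the transition state lie? The transition state lies at 33% of the stretch of the path in which the bonds change. The two bonds to watch there are the one that breaks and the one that forms. 33% into the stretch of the path in which the bonds change, the electronic energy at B3LYP-D3(BJ)/def2-SVP in the gas phase stands at 15.2 kcal/mol above the minimum at the reactant end of the path; N5-C2 is 2.42 Å long (bond order 0.18), O8-C1 is 2.02 Å long (0.36). The blind forecast that the transition state would be early holds: judged by how far the bond changes have come, the transition state is early.

How high is that point, counted as a barrier? The reaction has to get over a barrier in electronic energy above the minimum at the reactant end of the path at B3LYP-D3(BJ)/def2-SVP in the gas phase that comes to 15.2 kcal/mol. Beside it stands a barrier in electronic energy above the minimum at the reactant end of the path at ωB97M-V/def2-TZVP//B3LYP-D3(BJ)/def2-SVP in the gas phase that comes to 19.3 kcal/mol. The blind forecast of 22.0 kcal/mol for the barrier in electronic energy above the minimum at the reactant end of the path at B3LYP-D3(BJ)/def2-SVP in the gas phase came out 6.8 kcal/mol too high.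

Do the two bonds change together or one after the other? Take each bond in turn. O8-C1 reaches half of its change at 28% of the stretch of the path in which the bonds change, and N5-C2 reaches half of its change at 62% of that stretch. The blind forecast that O8-C1 would change before N5-C2 along the path holds: along the path N5-C2 lags behind O8-C1.

Past the transition state, the atoms to watch are N5 and C2, and what remains between C1 and O8. 76% into the stretch of the path in which the bonds change, the electronic energy at B3LYP-D3(BJ)/def2-SVP in the gas phase stands at 1.5 kcal/mol below the minimum at the reactant end of the path; N5-C2 is 1.80 Å long (bond order 0.68), O8-C1 is 2.49 Å long (0.05). As for the path as a whole, the blind forecast that the path would run in one stage holds: along the path the bonds change in one stage.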